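What exactly comes apart in this step, and what stands on each side of it?

Start with the groups on the reacting atoms, and read them off the drawing: `O=[c:3]1[o:8][c:1](-c2ccc(-c3cccc(F)c3)o2)[n:2][s:7]1>>O=[C:3]=[O:8].Fc1cccc(-c2ccc([C:1]#[N+:2][S-:7])o2)c1`. As drawn, from left to right, this step is a loss of carbon dioxide from a 1,3,4-oxathiazol-2-one to a nitrile sulfide.

On the left stands one molecule, built round a ring of five atoms: C1, N2, S7, C3 and O8. C3 lies between S7 and O8 and carries an oxygen outside the ring, which makes it a carbonyl carbon. C1 lies between N2 and O8 and carries the one substituent of the ring, a furan joined through a carbon next to the furan oxygen. The other carbon next to that furan oxygen bears a fluorophenyl ring, with the fluorine meta to the link to the furan. N2 and S7 are bonded to each other and carry no substituent.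

On the right stand two molecules. The small one is carbon dioxide, made of C3, O8 and the carbonyl oxygen. The large one is the nitrile sulfide, a chain of C1, N2 and S7 attached to the furan at C1, with S7 as its end atom. N2 has a formal positive charge and S7 a formal negative charge.

Two bonds break: C1-O8 and S7-C3. These two breaks open the ring at two places and split it into the two molecules on the right. No pair of atoms that stands apart on the left is newly bonded on the right. C3-O8 rises to a double bond, and C1-N2 rises to a triple bond.

The two levels differ in how the energy is computed, not in the structures: the geometries are those of B3LYP-D3(BJ)/def2-SVP; a reaction energy is the difference between the separate, relaxed molecules of the two sides; all energies are electronic energies in the gas phase. This step's reaction energy is 17.3 kcal/mol at M06-2X/def2-TZVP and 22.0 kcal/mol at ωB97M-V/def2-TZVP: the reaction energy shifts by +4.7 kcal/mol. Among the 261 steps counted for this class, the shift has its median at +4.7 kcal/mol; +4.4 kcal/mol to +5.0 kcal/mol holds eight of ten; this step is among those counted and lies inside that span. For a further step of this class, its reaction energy at M06-2X/def2-TZVP plus 4.7 kcal/mol stands for the one at ωB97M-V/def2-TZVP; 0.3 kcal/mol is the margin, as far as that span reaches from the median; that margin is on the change of level alone. Worked on this step, 17.3 kcal/mol plus 4.7 kcal/mol makes 22.0 kcal/mol: the value at ωB97M-V/def2-TZVP, to the tenth.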